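Which bonds have to be made and which broken, and between which atoms? The drawing is the evidence to start from: `[N-:2]=[N+:9]=[O:7].CC(C)(C)OC(=O)[C:8](C)=[CH2:1]>>CC(C)(C)OC(=O)[C@:8]1(C)[O:7][N:9]=[N:2][CH2:1]1`. Two bonds form: O7-C8 and N2-C1. O7 and N2 are the two ends of nitrous oxide, and N9 stands between them. In the alkene, C8 carries a methyl group and the tert-butyl ester group, while C1 is the methylene end. Nothing is drawn as breaking outright. C8-C1 drops to a single bond and O7-N9 drops to a single bond, while N2-N9 is drawn double on both sides. The drawn product therefore holds a ring of five atoms: C8, O7, N9, N2 and C1.

The step drawn here, read from left to right, is a 1,3-dipolar cycloaddition of nitrous oxide to an alkene.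

What exactly stands behind any energy for this step? A sceptic wants the structures accounted for before the numbers. The saddle point and the minima on both sides were optimised at B3LYP-D3(BJ)/def2-SVP in gas phase, and at that saddle point the reacting atoms form a ring of five atoms. Every other level here is a single point on those geometries.

That leaves open questions. How high is the barrier at each level? How far apart do the levels place it? And what do they give for the reaction energy? One convention has to be fixed before any answer: unless something else is named, an energy here is an electronic energy at B3LYP-D3(BJ)/def2-SVP in the gas phase and a barrier is counted from the separated molecules.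

The shifts come before the barriers, one functional and then one basis set at a time. What happens with the same basis set and the dispersion term removed from the name of the level?

Set against B3LYP-D3(BJ)/def2-SVP, B3LYP/def2-SVP//B3LYP-D3(BJ)/def2-SVP raises the barrier, counted from the separated molecules, by 5.2 kcal/mol; both barriers are in electronic energy in the gas phase.

What of the other functional, with the first of its two basis sets?

Set against B3LYP-D3(BJ)/def2-SVP, ωB97X-D/6-311+G(d,p)//B3LYP-D3(BJ)/def2-SVP raises the barrier, counted from the separated molecules, by 5.1 kcal/mol; both barriers are in electronic energy in the gas phase.

And with the second of them?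

Set against B3LYP-D3(BJ)/def2-SVP, ωB97X-D/def2-TZVP//B3LYP-D3(BJ)/def2-SVP raises the barrier, counted from the separated molecules, by 8.3 kcal/mol; both barriers are in electronic energy in the gas phase.

A shift alone leaves the barrier itself unstated, and so the values have to be seen side by side, in the same order of levels: keeping the structures of the saddle point and of the minima on both sides as B3LYP-D3(BJ)/def2-SVP gave them, the barrier in electronic energy above the separated molecules in the gas phase is 22.0 kcal/mol at B3LYP-D3(BJ)/def2-SVP, 27.2 kcal/mol at B3LYP/def2-SVP, 27.1 kcal/mol at ωB97X-D/6-311+G(d,p) and 30.3 kcal/mol at ωB97X-D/def2-TZVP.

Now the other end of the path: how do the two sides of the drawn equation compare in energy? The calculation assigns the step a -5.6 kcal/mol reaction energy between the separate, relaxed molecules of the two sides, in electronic energy at B3LYP-D3(BJ)/def2-SVP in the gas phase. Next in the same order comes a -1.1 kcal/mol reaction energy between the separate, relaxed molecules of the two sides, in electronic energy at B3LYP/def2-SVP//B3LYP-D3(BJ)/def2-SVP in the gas phase. The other functional brings a -8.9 kcal/mol reaction energy between the separate, relaxed molecules of the two sides, in electronic energy at ωB97X-D/6-311+G(d,p)//B3LYP-D3(BJ)/def2-SVP in the gas phase. Its second basis set brings a -5.9 kcal/mol reaction energy between the separate, relaxed molecules of the two sides, in electronic energy at ωB97X-D/def2-TZVP//B3LYP-D3(BJ)/def2-SVP in the gas phase.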